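The reactant side holds a single molecule, `C=N[CH:9]([OH:3])[O:8][CH2:5][CH3:6]`: one carbon carries a methylene imine nitrogen, a hydroxyl group and an ethoxy group. The whole change is `C=N[CH:9]([OH:3])[O:8][CH2:5][CH3:6]>>C=N[CH:9]=[O:3].[O:8]=[CH2:5].[CH4:6]`. C6-H3 forms, while O3-H3, C9-O8 and C5-C6 break, and the chain falls into a formyl imine, formaldehyde and methane.

Three molecules stand on the product side of the drawing, and at the product end of the path the product molecules lie side by side in one complex.

Reactant end of the path, transition state, product end: in that order, the Wiberg orders (IAO basis, at B3LYP-D3(BJ)/def2-SVP) of the bonds that change: C6-H3 0.00, 0.49, 0.96; O3-H3 0.86, 0.33, 0.01; C9-O8 0.98, 0.58, 0.02; C5-C6 1.02, 0.38, 0.00; C9-O3 0.96, 1.31, 1.85; C5-O8 0.95, 1.43, 1.99.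

A synchronicity of 1 would mean that the bonds that form or break (C6-H3, O3-H3, C9-O8 and C5-C6) have all gone through the same share of their change in bond order at the transition state; it is 0.90, and the bonds that only change their order are not counted in it.

Again reactant end, transition state, product end of the path: the named atoms' IAO charges, at B3LYP-D3(BJ)/def2-SVP, in e: H3 0.33, 0.26, 0.15; O3 -0.53, -0.57, -0.40; C9 0.35, 0.36, 0.34; O8 -0.39, -0.33, -0.35; C5 -0.04, 0.10, 0.15; C6 -0.39, -0.57, -0.54.

C6 is the methyl carbon at the end of the ethoxy group, the atom that takes up the hydroxyl hydrogen H3, and among the named atoms C6 has become more negative by 0.18 e on the way to the transition state, more than any other.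

C5 is the methylene carbon next to it, bonded to the ether oxygen O8 and ending as the carbon of formaldehyde, and among the named atoms C5 has become more positive by 0.14 e on the way to the transition state, more than any other.

Signs left aside, there is more charge on the named atoms at the transition state than at the reactant end of the path or at the product end.

Added up over the changing bonds that end at one atom, the Wiberg orders at the reactant end of the path, at the transition state and at the product end come to: C6 (C6-H3 and C5-C6): 1.02, 0.87, 0.96, at the transition state neither lowest nor highest by as much as 0.10; C5 (C5-C6 and C5-O8): 1.97, 1.81, 1.99, lowest at the transition state.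

The reacting atoms of the hydroxyl and ethoxy groups close a ring of six atoms at the transition state, and for the passage through it the calculation gives a 70.2 kcal/mol barrier in electronic energy above the minimum at the reactant end of the path at ωB97M-V/def2-TZVP//B3LYP-D3(BJ)/def2-SVP in the gas phase.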